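`c12[c:6]([n:1]c(nc1-c1c(C(F)(F)F)cccc1)C)[n:8]([n:5]n2)-[c:9]1[c:2]([Br:7])cc(OC)c[c:4]1[O:3]C`

The part that moves is the single bond N8-C9, and the whole shape of this molecule hangs on it. On one side sits a benzene ring carrying two methoxy groups and a bromine. On the other sits a five-membered ring with three nitrogens, fused to a six-membered ring with two nitrogens. That six-membered ring also bears a methyl group on the carbon between its nitrogens and, on another carbon, a phenyl ring with a trifluoromethyl group at its ortho position.

`c12[c:6]([n:1]c(nc1-c1c(C(F)(F)F)cccc1)C)[n:8]([n:5]n2)-[c:9]1[c:2]([Br:7])cc(OC)c[c:4]1[O:3]C`

No bond forms or breaks: this is a rotation around the bond that joins two aromatic rings, through the plane. Around N8-C9, N5 is bare, C6 belongs to a fused ring, C4 bears a methoxy group and C2 bears a bromine. Both geometries and energies stem from a neural network potential named OrbMol v2.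

The forecaster read the drawing this way. Both ortho positions of the aryl ring were filled, while the flanks of the heterocycle held only N5 and the fusion carbon C6, whose neighbour N1 was another bare nitrogen. The forecaster took the starting rings to stand almost perpendicular, since a flat arrangement pushed bromine and oxygen into the nitrogen lone pairs, with some conjugation and a weak pull between the methoxy group and the electron-poor heterocycle tilting them a little off square. Passage through the plane looked moderately costly: the five-membered ring splayed its outer angles and gave the ortho groups room, and lone pairs took up less space than bonds to hydrogen, but gas-phase electrostatic repulsion was significant and the angles at C9 and N8 had to bend. The forecaster judged the easier route to be the one placing bromine beside N5, where the splay was mistakenly taken to be greatest (the outer angle at N8 is wider on the C6 side), and the smaller methoxy oxygen beside C6 and N1. The trifluoromethylphenyl group seemed too remote to count, and the forecaster settled on a moderate barrier.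

The calculated path runs this way: in the flat form C6 lines up with C4, and N5 with C2. A second flat form, C6 beside C2, was left out. How far do the rings turn along that path? The angle between the two ring planes is about 80° in the starting form, 1° at the top of the barrier and about 80° in the final form. On the twist at the start the forecaster said 76°, which is about 4° too narrow. The potential approximates ωB97M-V/def2-TZVPD. What do the flanking atoms meet on the way through the plane? Where C6 passes C4, N1···O3 closes to 2.52 Å at the top of the barrier. Where N5 passes C2, the nearest approach is N5···Br7 at 2.84 Å. How does the framework around the moving bond respond? The angle C6-N8-C9 passes from 129° in the starting form to 138° at the top of the barrier and to 129° in the final form. N8-C9 is 1.41 Å in the starting form, 1.45 Å at the top of the barrier and 1.41 Å in the final form. The torsion angle C6-N8-C9-C2 measures 179° at the top of the barrier. What does the passage cost?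

Energies are gas-phase electronic energy, counted from the first minimum. The passage costs a barrier of 22.4 kcal/mol. The path started from one initial conformer. The guess for the barrier, 16.0 kcal/mol, lay 6.4 kcal/mol too low. And how do the two ends of the path compare? The end minus the start comes to 0.2 kcal/mol, and the two count as level.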